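Which bonds have to be made and broken in `C[Si-:6](C)[S@@H+:7]c1ccc(C(F)(F)F)cc1>>C[SiH:6](C)[S:7]c1ccc(C(F)(F)F)cc1`? Si6-H7 has to form, and S7-H7 has to break. As drawn, from left to right, this step is a shift of a hydrogen from sulfur to silicon in the Lewis adduct of a silylene with a single thiol molecule, the second half of the insertion into the S-H bond, computed in the gas phase.

Look at the left side now. What do you see at silicon? Si6 carries a formal negative charge, two methyl groups and as yet no bond to H7. And at sulfur? S7 carries a formal positive charge, H7 and a phenyl ring with a trifluoromethyl group para to it, and the drawing gives this atom a defined configuration. You have one molecule here, with two opposite formal charges on neighbouring atoms, and its net charge is zero. H7 starts on the atom with the positive formal charge and ends on the atom with the negative one.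

Now the right side. What is it? Again one molecule, and you find no formal charge on any atom. Si6 has four bonds, one of them to the former H7. S7 has two bonds, neither of them to hydrogen, and the drawing marks no configuration at this atom.

Throughout this class one molecule becomes another; a single level serves throughout, B3LYP-D3(BJ)/def2-SVP in the gas phase, for geometries and harmonic frequencies too; each reaction energy is the difference between the reactant and the product, each at its lowest located minimum: what the product side has, less what the reactant side has. For this step the calculation gives a reaction energy of -56.3 kcal/mol in electronic energy and of -55.2 kcal/mol with zero-point energy: its correction is +1.1 kcal/mol. With the count of molecules unchanged no vibration is won from free motion or lost to it; each vibration holds zero-point energy even at absolute zero, and the correction comes from how stiff the vibrations are on either side. Class aside, over 17,607 computed steps in which one molecule becomes another, none larger than 26 non-hydrogen atoms, the median correction is 0.0 kcal/mol, four in five from -0.9 kcal/mol to +1.9 kcal/mol; a step of an unknown class can go by the rule by the count of molecules: its electronic reaction energy alone, with a margin of 1.9 kcal/mol. In this one class 141 steps are counted: median correction +0.8 kcal/mol, four fifths of them between +0.7 kcal/mol and +1.0 kcal/mol; this step's own correction lies over that range. The class's own rule puts the reaction energy with zero-point energy of a further step of the class at its electronic reaction energy plus 0.8 kcal/mol, margin 0.2 kcal/mol, and at least four in five of the counted corrections lie that near the median; neither margin says how accurate a reaction energy is at this level: each measures the spread of the correction. Worked on this step, the rule by the count of molecules keeps -56.3 kcal/mol; the calculation has -55.2 kcal/mol; the two lie 1.1 kcal/mol apart, inside the count's margin of 1.9 kcal/mol. By the class's median, -56.3 kcal/mol plus 0.8 kcal/mol, the estimate for this step is -55.5 kcal/mol: a gap of 0.3 kcal/mol to the computed -55.2 kcal/mol, outside the class's margin of 0.2 kcal/mol; here the class's rule comes nearer.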